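In `CCCc1ccc(/[N:4]=[CH:2]/[C:9](C)=[N+:8]=[N-:6])cc1>>CCCc1ccc(-[n:4]2[cH:2][c:9](C)[n:8][n:6]2)cc1`, the bond to be made is N4-N6, and each link already present among the reacting atoms survives as a link. As drawn, from left to right, this step is a ring closure of an alpha-diazoimine to a 1,2,3-triazole.

The reactant holds an open chain of five reacting atoms, read from the aryl end: N4, C2, C9, N8, N6. N4 is the imine nitrogen. It is joined by a double bond to C2 and by a single bond to the benzene ring, and it carries no hydrogen. The benzene ring bears a propyl group para to N4, so the substituent on N4 is a para-propylphenyl group. C2 is the imine carbon, and its one substituent outside the chain is a hydrogen. C9 is the diazo carbon, joined to C2 by a single bond as drawn, and it bears a methyl group. N8 is the inner nitrogen of the diazo group and carries the formal positive charge; N6 is the terminal nitrogen and carries the formal negative charge. Neither N8 nor N6 bears a substituent, and in the reactant N6 has N8 as its one neighbour.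

The new bond N4-N6 joins the two ends of the chain, so a ring closes between the imine nitrogen and the terminal nitrogen. In the product the two formal charges are gone. The triazole ring of the product has five atoms, three nitrogens side by side and two carbons. The aryl group stays on N4, which now stands between C2 and N6; the hydrogen stays on C2; the methyl group stays on C9, which now stands between C2 and N8. In a Kekulé drawing of the ring, N4-C2 and C9-N8 each drop to a single bond and C2-C9 rises to a double bond. N8-N6 is drawn double in the diazo group and double in that Kekulé drawing. The propyl group, the benzene ring and the methyl group lie outside the five atoms of the chain and keep their own bonds from one end of the step to the other.

Energies are electronic, at B3LYP-D3(BJ)/def2-SVP in the gas phase, counted from the minimum at the reactant end of the path; how far a bond has come means the share made of its change in Wiberg bond order between the path's two ends. The barrier comes to 6.6 kcal/mol, the reaction energy to -21.4 kcal/mol. The saddle point has N4-N6 at 2.31 Å (bond order 0.29). 19%: so far the forming bond has come at the saddle point; over 54 steps of the class, computed alike, the median is 20%, and the middle eight tenths run from 16% to 23%: this step lies inside that span. Cut in two at their median reaction energy, -22.4 kcal/mol, these steps part so: the more downhill half has its saddle points at a median of 19%, the other half at 21%: in this class the bonds have come less far at the saddle points of the more downhill steps; this step is of the less downhill half. Its class beside two others computed alike, in the order of their median reaction energies; each gives that median and the median of how far the bonds have come at the saddle points: 120 steps of the kind an epoxidation of an alkene by a peracid (the Prilezhaev reaction): -52.6 kcal/mol, 28%; this step's own class, 54 steps: -22.4 kcal/mol, 20%; 284 steps of the kind a four-electron ring opening of a 1-azetine: -6.2 kcal/mol, 46%. On a next step of this step's class allow for 4 points to either side of the class's median: eight of ten or more of its steps lie within that; less far the more downhill that next step is.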